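Read the left side of `CO[c:7]1nc[cH:4][n:6][n:8]1.Fc1cccc(C[C:3]#[CH:2])c1>>CO[c:7]1nc[cH:4][c:3](Cc2cccc(F)c2)[cH:2]1.[N:6]#[N:8]`. The ring there has six members, three of them nitrogen atoms, and it carries a methoxy group. That group stands on C7, and N8 is its neighbour in the ring. C4 bears a hydrogen and has N6 as its neighbour. C7 and C4 stand opposite each other, linked on one side through N8 and N6 and on the other through the third nitrogen and a carbon bearing hydrogen. The second molecule is a terminal alkyne: C2 bears a hydrogen, and C3 bears a benzyl group with a fluorine on its ring.

On the right side, C7-C2 and C4-C3 form, while C7-N8 and N6-C4 break. N6 and N8 leave as dinitrogen. The ring that remains keeps the methoxy group on C7 and now carries the benzyl group on C3.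

What kind of step is this, and does anything stop on the way?

The step drawn here, read from left to right, is a Diels-Alder reaction of a triazine or pyridazine with an alkyne in which dinitrogen leaves in the same kinetic step.

From the saddle point the path followed at this level leads down to the aromatic ring and dinitrogen and passes the bicyclic adduct's geometry without stopping at a minimum.

How high is the saddle point, then? That question needs a convention. The level is ωB97M-V/def2-TZVP//B3LYP-D3(BJ)/def2-SVP in the gas phase, the energies are given in electronic energy and a barrier is counted from the complex of the two partners, unless something else is named. The calculation gives the step a barrier that comes to 33.1 kcal/mol above the complex of the two partners, in electronic energy at ωB97M-V/def2-TZVP//B3LYP-D3(BJ)/def2-SVP in the gas phase.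

What becomes of that figure once the vibrations of the molecules are counted? Going from electronic energy to electronic energy with zero-point energy at B3LYP-D3(BJ)/def2-SVP in the gas phase moves the barrier, counted from the complex of the two partners, by 0.2 kcal/mol: the two values count as about the same.

And with heat terms included? Going from electronic energy to enthalpy at B3LYP-D3(BJ)/def2-SVP in the gas phase lowers the barrier, counted from the complex of the two partners, by 1.3 kcal/mol.

The free energy of activation is the free energy of the saddle point minus that of the starting minimum, the quantity that stands in the exponent of a rate expression. With harmonic modes the step has a barrier that comes to 34.5 kcal/mol above the complex of the two partners, in free energy (harmonic, 1 atm) at ωB97M-V/def2-TZVP//B3LYP-D3(BJ)/def2-SVP in the gas phase.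

What does a separate treatment of the low modes give? The answer is a barrier that comes to 34.1 kcal/mol above the complex of the two partners, in free energy (low modes after Grimme, 1 atm) at ωB97M-V/def2-TZVP//B3LYP-D3(BJ)/def2-SVP in the gas phase.

The standard state remains. The low-mode treatment now gives a barrier that comes to 34.1 kcal/mol above the complex of the two partners, in free energy (low modes after Grimme, 1 M) at ωB97M-V/def2-TZVP//B3LYP-D3(BJ)/def2-SVP in the gas phase.

What do other levels give on the same structures? Keeping the structures of the saddle point and of the minima on both sides as B3LYP-D3(BJ)/def2-SVP gave them, the barrier in electronic energy above the complex of the two partners in the gas phase is 32.8 kcal/mol at B3LYP-D3(BJ)/def2-SVP, 30.5 kcal/mol at B3LYP/6-31G(d), 33.2 kcal/mol at M06-2X/6-311+G(d,p), 28.3 kcal/mol at PBE0-D3(BJ)/def2-SVP and 33.1 kcal/mol at ωB97M-V/def2-TZVP.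

What does a surrounding continuum do? Going from the gas phase to a conductor-like polarizable continuum model of acetonitrile at B3LYP-D3(BJ)/def2-SVP, in electronic energy, lowers the barrier, counted from the complex of the two partners, by 1.1 kcal/mol. For another solvent, going from the gas phase to a conductor-like polarizable continuum model of toluene at B3LYP-D3(BJ)/def2-SVP, in electronic energy, moves the barrier, counted from the complex of the two partners, by 0.5 kcal/mol: the two values count as about the same.

Where does the step lead?

The path has a -90.0 kcal/mol reaction energy between the minima at the two ends of the path, in electronic energy at B3LYP-D3(BJ)/def2-SVP in the gas phase.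

The step shows a -94.1 kcal/mol reaction energy between the minima at the two ends of the path, in electronic energy at ωB97M-V/def2-TZVP//B3LYP-D3(BJ)/def2-SVP in the gas phase.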